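`CCC(=O)c1cc[c:3]([O:2]/[C:1](C(F)(F)F)=[N:4]/C)cc1`

Start with what hangs on the reacting atoms. C3 is a carbon of a benzene ring, and the ring position opposite C3 carries a propanoyl ketone group. C3 holds O2, and O2 holds C1. C1 bears a trifluoromethyl group and is double-bonded to N4, and N4 carries a methyl group. The step as drawn is `CCC(=O)c1cc[c:3]([O:2]/[C:1](C(F)(F)F)=[N:4]/C)cc1>>CCC(=O)c1cc[c:3]([N:4](C)[C:1](C(F)(F)F)=[O:2])cc1`. As drawn, from left to right, this step is a Chapman rearrangement.

Comparing the two sides, the benzene ring has moved from O2 to N4. C3-N4 is the new bond, and C3-O2 breaks. O2-C1 rises to a double bond, and C1-N4 drops to a single bond. On the product side, N4 carries the ring, the methyl group and C1, while O2 is now a carbonyl oxygen on C1. The ketone group and the trifluoromethyl group are drawn unchanged.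

Three questions come to mind for anyone planning around this step. How high is the climb from the reactant to the saddle point? What energy separates the two sides? How far do those numbers differ from one level to another?

The saddle point and the minima on both sides were optimised at B3LYP-D3(BJ)/def2-SVP, and each other level here is a single point on those structures. Energies are given in electronic energy at B3LYP-D3(BJ)/def2-SVP in the gas phase, unless something else is named, and a barrier is counted from the reactant at its lowest located minimum. For this step, the calculation gives a 41.9 kcal/mol barrier in electronic energy above the reactant at its lowest located minimum at B3LYP-D3(BJ)/def2-SVP in the gas phase. Between the two sides it has a -20.7 kcal/mol reaction energy in electronic energy between the separate, relaxed molecules of the two sides at B3LYP-D3(BJ)/def2-SVP in the gas phase.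

The first single point puts the climb at a 41.7 kcal/mol barrier in electronic energy above the reactant at its lowest located minimum at B3LYP/6-31G(d)//B3LYP-D3(BJ)/def2-SVP in the gas phase. For the two sides, it comes to a -17.2 kcal/mol reaction energy in electronic energy between the separate, relaxed molecules of the two sides at B3LYP/6-31G(d)//B3LYP-D3(BJ)/def2-SVP in the gas phase. Going from B3LYP-D3(BJ)/def2-SVP to B3LYP/6-31G(d)//B3LYP-D3(BJ)/def2-SVP, in electronic energy in the gas phase, moves the barrier, counted from the reactant at its lowest located minimum, by 0.2 kcal/mol, which counts as about the same.

The next single point has the climb at a 41.3 kcal/mol barrier in electronic energy above the reactant at its lowest located minimum at ωB97X-D/6-311+G(d,p)//B3LYP-D3(BJ)/def2-SVP in the gas phase. The two sides stand apart by a -22.8 kcal/mol reaction energy in electronic energy between the separate, relaxed molecules of the two sides at ωB97X-D/6-311+G(d,p)//B3LYP-D3(BJ)/def2-SVP in the gas phase. Going from B3LYP-D3(BJ)/def2-SVP to ωB97X-D/6-311+G(d,p)//B3LYP-D3(BJ)/def2-SVP, in electronic energy in the gas phase, moves the barrier, counted from the reactant at its lowest located minimum, by 0.6 kcal/mol, which counts as about the same.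

On the same structures, the last single point has the climb at a 41.2 kcal/mol barrier in electronic energy above the reactant at its lowest located minimum at ωB97X-D/def2-TZVP//B3LYP-D3(BJ)/def2-SVP in the gas phase. The two sides come out with a -21.4 kcal/mol reaction energy in electronic energy between the separate, relaxed molecules of the two sides at ωB97X-D/def2-TZVP//B3LYP-D3(BJ)/def2-SVP in the gas phase. Going from B3LYP-D3(BJ)/def2-SVP to ωB97X-D/def2-TZVP//B3LYP-D3(BJ)/def2-SVP, in electronic energy in the gas phase, moves the barrier, counted from the reactant at its lowest located minimum, by 0.7 kcal/mol, which counts as about the same.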